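`[H]/N=[C:9](\[N:5]=[CH2:4])[C:2](=C)C`

How does this one molecule come apart into two, and how far is the barrier of the step corrected?

Begin with the groups at the reacting atoms. C2 carries a methylene end and a methyl group, and its third bond runs to C9. C9 carries a doubly bonded nitrogen with one hydrogen on it, and a single bond to N5. N5 is doubly bonded to C4, and C4 is a methylene end, one of whose two hydrogens is H4. The reaction as drawn is `[H]/N=[C:9](\[N:5]=[CH2:4])[C:2](=C)C>>C=[CH:2]C.N=[C:9]=[N+:5]=[CH-:4]`. A carbon-hydrogen bond forms, a carbon-carbon bond breaks, a carbon-hydrogen bond breaks and a carbon-nitrogen single bond becomes a double bond: this pattern the step shares with the other members of its class, steps that start from one molecule, all from two public data sets, all recomputed at one level. For the class it counts which bonds change and which of them share an atom, nothing else in the molecule; no member has more than 9 non-hydrogen atoms.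

The reactant is one open chain, with no ring anywhere in it. C4 and C2 are linked through N5 and C9, a path of three bonds. C4-H4 breaks and C2-H4 forms, which puts H4 on C2. C9-C2 breaks in the same step, which parts the three-carbon unit around C2 from the rest of the chain. C9-N5 rises to a double bond. Two molecules come out. One is propene, with H4 as the new hydrogen on C2. The other is a chain of four non-hydrogen atoms in which C9 bears two double bonds, one to each nitrogen, N5 bears a formal positive charge and C4, with a single hydrogen left, bears a formal negative charge.

In this class one molecule passes through the saddle point; its barriers here are measured from the minimum at the reactant end of the path, at B3LYP-D3(BJ)/def2-SVP, on that level's own geometries and harmonic frequencies, the gas ideal at 1 atm, 298.15 K. Zero-point energy, thermal enthalpy and entropy all change on the way up; the first two changes, and minus the temperature times the third, make the electronic barrier a free energy of activation. A correction of -4.5 kcal/mol leads from this step's barrier of 79.3 kcal/mol in electronic energy to 74.8 kcal/mol in free energy. By itself the entropy term is -0.8 kcal/mol: on one molecule's way to the saddle point, translation and nearly all rotation stay as they were. The class is counted over 38 steps: their median correction is -5.9 kcal/mol, and four in five of them fall between -7.3 kcal/mol and -3.7 kcal/mol; the step told here lies inside that range. A margin of 2.2 kcal/mol around the electronic barrier less 5.9 kcal/mol took in at least four in five of these steps: keep it for a further step. 79.3 kcal/mol less 5.9 kcal/mol leaves 73.4 kcal/mol; computed: 74.8 kcal/mol; the gap, 1.4 kcal/mol, lies inside the margin.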